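`O=[N+]([O-])c1cccc([CH2:9]/[CH:3]=[CH:8]\[CH:5]=[CH:4]/[CH:2]=[CH2:6])c1`

Let us start with what stays the same in both reactions: the chain running from C9 through C3, C8, C5, C4 and C2 to C6, with H9 sitting on C9. We put it on the board with the 3-nitrophenyl group in place: `O=[N+]([O-])c1cccc([CH2:9]/[CH:3]=[CH:8]\[CH:5]=[CH:4]/[CH:2]=[CH2:6])c1>>O=[N+]([O-])c1cccc(/[CH:9]=[CH:3]/[CH:8]=[CH:5]\[CH:4]=[CH:2]/[CH3:6])c1`. The cyclobutyl partner carries the same chain: `C1CC([CH2:9]/[CH:3]=[CH:8]\[CH:5]=[CH:4]/[CH:2]=[CH2:6])C1>>C1CC(/[CH:9]=[CH:3]/[CH:8]=[CH:5]\[CH:4]=[CH:2]/[CH3:6])C1`.

Reading along either drawing, we see H9 travel from one end of the chain to the other, in the same step. H9-C6 forms and H9-C9 breaks. C9-C3 rises to a double bond, C8-C5 rises to a double bond, and C4-C2 rises to a double bond. C3-C8, C5-C4 and C2-C6 each drop to a single bond.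

Now for the one change. It is the group on C9, directly on an atom that gives up its bond to H9. One member has a six-membered ring bearing a nitro group there; the other has a four-membered carbon ring. What does this swap do to the barrier? How far has each bond to H9 come at the saddle point? And where does the step end?

We need a convention for the energies: barriers are counted from the reactant at its lowest located minimum; unless something else is named they are given in electronic energy, in the gas phase, at ωB97M-V/def2-TZVP//B3LYP-D3(BJ)/def2-SVP. As computed, going from the cyclobutyl member to the 3-nitrophenyl member lowers the barrier in electronic energy above the reactant at its lowest located minimum at ωB97M-V/def2-TZVP//B3LYP-D3(BJ)/def2-SVP in the gas phase by 1.8 kcal/mol, from 26.9 kcal/mol to 25.1 kcal/mol.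

Let us turn to the saddle points, and for these we fix our terms: by bond order is meant the Wiberg bond order in the IAO basis, by charge the IAO charge, at B3LYP-D3(BJ)/def2-SVP. The group stands on C9. The bond to ask about is therefore H9-C9, and then its partner H9-C6. In the calculation, at the transition state of the 3-nitrophenyl member, H9-C9 and H9-C6 are about equally far along. For the other member, H9-C9 and H9-C6 are about equally far along at the transition state of the cyclobutyl member. As for the position along the path, the transition state is central in both members. Setting the two saddle points side by side, the two members are about the same in the share of its change in bond order that H9-C6 has made, the share of its change in bond order that H9-C9 has made, the charge on H9, the charge on C9 and the charge on C6, all at the transition state.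

Now we follow each chain to its end, where the hydrogen has arrived on C6. For the step as a whole, the calculation has the reaction energy in electronic energy between the separate, relaxed molecules of the two sides at ωB97M-V/def2-TZVP//B3LYP-D3(BJ)/def2-SVP in the gas phase for the cyclobutyl member, -2.7 kcal/mol, is higher than that for the 3-nitrophenyl member, -4.6 kcal/mol.

Back to the barriers once again: the barrier in electronic energy above the reactant at its lowest located minimum at B3LYP-D3(BJ)/def2-SVP in the gas phase for the cyclobutyl member, 20.7 kcal/mol, is higher than that for the 3-nitrophenyl member, 18.1 kcal/mol.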